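`CN(C)C(=O)c1cc[c:2]([N+:6]#[C-:5])cc1`

How does this ring carbon trade its bond to nitrogen for a bond to carbon, and what does that cost?

Good question, and it helps to begin with the bookkeeping. Two bonds are involved: C2-C5 forms and C2-N6 breaks. Let us write the reaction down, so that we are both looking at the same atoms: `CN(C)C(=O)c1cc[c:2]([N+:6]#[C-:5])cc1>>CN(C)C(=O)c1cc[c:2]([C:5]#[N:6])cc1`. As drawn, from left to right, this step is a rearrangement of an isocyanide to a nitrile.

Now read the two sides slowly. The labels let us follow each atom across the arrow, so C5 on the left is C5 on the right. C2 is the ring carbon that carries the reacting group, and the dimethylamide group stands on the ring carbon opposite it. On the left, C2 is bonded to N6, N6 carries a formal plus charge, and C5 is the outer atom, with a formal minus charge. On the right, C2 is bonded to C5, N6 is the outer atom, and the formal charges are gone. N6 and C5 are triple-bonded on both sides. The two sides hold the same atoms, connected differently. So the pair of atoms stays joined, and what changes is which of its two atoms is attached to C2.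

The drawings take us this far. For the rest we need the calculation, and a few questions stay open until we reach it. How high is the barrier? Where along the path does the transition state lie? How many stages does the path have? And do C2-C5 and C2-N6 change together or one after the other? To answer them, we walk along the path from the reactant end to the product end.

Two conventions come before any number. Barriers are counted from the minimum at the reactant end of the path; unless something else is named they are given in electronic energy, in the gas phase, at B3LYP-D3(BJ)/def2-SVP. The charges are IAO charges and the bond orders are of Wiberg's kind, in the IAO basis.

Keep your eye on C2 and on its distances to C5 and N6. 3% into the stretch of the path in which the bonds change, the electronic energy at B3LYP-D3(BJ)/def2-SVP in the gas phase stands at 19.9 kcal/mol above the minimum at the reactant end of the path; C2-C5 is 2.27 Å long (bond order 0.05), C2-N6 is 1.43 Å long (0.97).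

Now look at the same three atoms at a second point. 51% into that stretch the energy stands at 40.7 kcal/mol; C2-C5 is 1.72 Å long (bond order 0.53), C2-N6 is 1.65 Å long (0.62).

At 51% of that stretch the path is not yet at its end: the energy there lies 59.8 kcal/mol above the minimum at the product end of the path. The step as a whole has a reaction energy of -19.1 kcal/mol in electronic energy between the minima at the two ends of the path at B3LYP-D3(BJ)/def2-SVP in the gas phase.

Where, then, does the transition state lie? The transition state lies at 63% of the stretch of the path in which the bonds change. Judged by how far the bond changes have come, the transition state is late.

How high is it? The climb to it comes out as a barrier of 42.2 kcal/mol in electronic energy above the minimum at the reactant end of the path at B3LYP-D3(BJ)/def2-SVP in the gas phase. Beside that stands a barrier of 37.3 kcal/mol in electronic energy above the minimum at the reactant end of the path at ωB97M-V/def2-TZVP//B3LYP-D3(BJ)/def2-SVP in the gas phase.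

How many stages does the path have? The path runs in one stage.

That leaves your two bonds. Take each bond on its own. C2-C5 reaches half of its change at 53% of the stretch of the path in which the bonds change, and C2-N6 reaches half of its change at 56% of that stretch.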